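`O=[C:9]1CN[C@@H:6]1[CH3:5]`

On the ring of this ketone, the carbonyl carbon C9 stands next to C6, and C6 carries a methyl group, C5, one hydrogen and the ring nitrogen: `O=[C:9]1CN[C@@H:6]1[CH3:5]>>O=[CH:9]CN[CH:6]=[CH2:5]`. In this step a carbon-hydrogen bond forms, a carbon-carbon bond breaks, a carbon-hydrogen bond breaks and a carbon-carbon single bond becomes a double bond; the steps of its class, steps that start from one molecule, taken from two public data sets and computed anew, all share this pattern of bonds between the same elements. The class takes in which changing bonds share an atom and leaves out all else in a structure; in size the members go up to 10 non-hydrogen atoms. The reactant is a four-membered ring of C9, a methylene carbon, the nitrogen and C6. The nitrogen bears one hydrogen and links the methylene carbon to C6, and the methylene carbon is the other neighbour of C9. C9 holds its oxygen as a carbonyl group, and the ring has no other double bond. C6 is a stereocentre. C5 carries three hydrogens, and H5 is one of them. H5 changes partners: C5-H5 breaks and C9-H5 forms. C6-C9 breaks and the ring opens. C5-C6 rises to a double bond. At the saddle point the reacting atoms C5, C6, C9 and H5 form a ring of four atoms. The product `[CH2:5]=[CH:6]NC[CH:9]=O` is an open chain with an aldehyde at C9, which now bears the former H5, and a vinyl group on the nitrogen, with C5 as its methylene end and one hydrogen on C6. Counted from the minimum at the reactant end of the path: electronic energies, gas phase, geometries from B3LYP-D3(BJ)/def2-SVP throughout. This step's barrier is 79.1 kcal/mol at B3LYP/def2-SVP and 78.7 kcal/mol at B3LYP-D3(BJ)/def2-SVP: it moves by -0.4 kcal/mol. Of its class 309 steps are computed alike: for them that move has a median of -0.2 kcal/mol, and eight of ten lie between -0.6 kcal/mol and +0.3 kcal/mol: this step lies inside that span. A small median move, -0.2 kcal/mol: the allowance is what to mind; for a next step of this class computed alike, add the class's median to its barrier at B3LYP/def2-SVP and allow 0.5 kcal/mol either way for the barrier at B3LYP-D3(BJ)/def2-SVP: of the steps counted, eight of ten or more bear that out. This step's own barriers, 79.1 kcal/mol at B3LYP/def2-SVP and 78.7 kcal/mol at B3LYP-D3(BJ)/def2-SVP, differ by 0.4 kcal/mol; adding the median gives 78.9 kcal/mol and leaves 0.2 kcal/mol: within the allowance. This step is one of the 309 steps counted.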